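`C[CH:9]([CH3:7])[S@+:8](C)[CH-:6]c1c(F)c(F)c(F)c(F)c1F`

Three carbon groups stand on the sulfur S8, which carries the formal positive charge. One is a methyl group. The second is an isopropyl group, joined through its central carbon C9, which bears a methyl group and the carbon C7. The third is C6, the carbon with the formal negative charge, and C6 also bears a phenyl ring with fluorine on all five remaining ring positions. H7 is one of the hydrogens on C7, so the chain H7, C7, C9, S8, C6 links five atoms.

As drawn, the reaction is `C[CH:9]([CH3:7])[S@+:8](C)[CH-:6]c1c(F)c(F)c(F)c(F)c1F>>C[CH:9]=[CH2:7].C[S:8][CH2:6]c1c(F)c(F)c(F)c(F)c1F`. On the right, the former H7 stands on C6, S8 stays joined to C6, and C7 and C9 share the double bond of the alkene. H7-C6 forms. H7-C7 and C9-S8 break. C7-C9 rises to a double bond.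

As drawn, from left to right, this step is an alpha',beta elimination of a free sulfonium ylide over five centres, the ylide carbon taking the beta hydrogen, giving an alkene and a sulfide.

The drawing leaves open how high the path climbs, where its saddle point lies, and how the bonds at H7 change relative to each other. For what comes, unless the sentence names something else, read every energy as electronic energy at B3LYP-D3(BJ)/def2-SVP in the gas phase and every barrier as measured from the minimum at the reactant end of the path. By bond order is meant the Wiberg bond order in the IAO basis, by charge the IAO charge.

The bonds to look at are H7-C6, H7-C7 and C9-S8. 1% into the stretch of the path in which the bonds change, the electronic energy at B3LYP-D3(BJ)/def2-SVP in the gas phase stands at 4.2 kcal/mol above the minimum at the reactant end of the path; H7-C6 is 2.32 Å long (bond order 0.03), H7-C7 is 1.11 Å long (0.92), C9-S8 is 2.00 Å long (0.70).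

Where on this stretch does the transition state lie? The transition state comes at 54% of the stretch of the path in which the bonds change. How high does the path stand there? The calculation gives a barrier of 13.1 kcal/mol above the minimum at the reactant end of the path, in electronic energy at B3LYP-D3(BJ)/def2-SVP in the gas phase. Beside it stands a barrier of 23.8 kcal/mol above the minimum at the reactant end of the path, in electronic energy at ωB97M-V/def2-TZVP//B3LYP-D3(BJ)/def2-SVP in the gas phase.

How far have the bonds come by then? Judged by how far the bond changes have come at the transition state, 41% on average (under 40% early, over 60% late), the transition state is central; the per cent of the stretch says where it lies on the way, which is another measure. The path has a single stage. Which stands further along at the transition state, C9-S8 or H7-C6? At the transition state, C9-S8 is further along than H7-C6. And do H7-C7 and H7-C6 change together or one after the other? Along the path H7-C7 and H7-C6 change together.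

The atoms to look at next are H7, with its two partners C7 and C6, and the pair C9 and S8. 77% into the stretch of the path in which the bonds change, the electronic energy at B3LYP-D3(BJ)/def2-SVP in the gas phase stands at 5.0 kcal/mol below the minimum at the reactant end of the path; H7-C6 is 1.11 Å long (bond order 0.84), H7-C7 is 1.84 Å long (0.08), C9-S8 is 2.62 Å long (0.10).

At 77% of that stretch the path is not yet at its end: the energy there lies 18.4 kcal/mol above the minimum at the product end of the path. The calculation finds a reaction energy of -23.4 kcal/mol between the minima at the two ends of the path, in electronic energy at B3LYP-D3(BJ)/def2-SVP in the gas phase.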